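`CO[C:5](=[CH2:4])[CH-:3][N+:8]#[C:7]c1ccc(C#N)cc1`

For nine members that differ in the group on C7, how high is the barrier, and which other quantity changes from member to member along with it?

The bond to be made in `CO[C:5](=[CH2:4])[CH-:3][N+:8]#[C:7]c1ccc(C#N)cc1>>CO[C:5]1=[CH:3][N:8]=[C:7](c2ccc(C#N)cc2)[CH2:4]1` is C7-C4, and no bond is drawn as breaking. C5-C4 drops to a single bond, C3-C5 rises to a double bond, and C7-N8 is drawn triple in the reactant and double in the product. The reactant `[CH2:4]=[C:5]([CH-:3][N+:8]#[C:7]c1ccc(C#N)cc1)OC` is an open chain: the methylene end C4, then C5 with its methoxy group, C3 with a formal negative charge, N8 with a formal positive charge, and C7 with its aryl ring. The product `COC1=CN=C(c2ccc(C#N)cc2)C1` carries a five-membered ring with one nitrogen and no formal charges.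

All nine members share this chain and this new bond. What differs is the aryl ring, and it stands directly on C7, the atom that takes up the new bond. The place of the group on that ring sorts the members. The 4-cyanophenyl, 4-(methoxycarbonyl)phenyl, 4-methylphenyl, 4-bromophenyl and 4-acetylphenyl members carry one group para to the ring carbon bonded to C7. The 3-nitrophenyl, 3-(trifluoromethyl)phenyl and 3-cyanophenyl members carry one group meta to it. The 3,5-difluorophenyl member carries two fluorines, both meta. The cyano group appears at both places, in the 4-cyanophenyl and 3-cyanophenyl members.

How high is the climb to the transition state? Unless something else is named, barriers are counted from the minimum at the reactant end of the path and given in electronic energy, in the gas phase, at ωB97M-V/def2-TZVP//B3LYP-D3(BJ)/def2-SVP. In rising order of the barrier in electronic energy above the minimum at the reactant end of the path at ωB97M-V/def2-TZVP//B3LYP-D3(BJ)/def2-SVP in the gas phase: the 4-acetylphenyl member, 10.8 kcal/mol, and the 4-cyanophenyl member, 10.8 kcal/mol, and the 3-(trifluoromethyl)phenyl member, 10.9 kcal/mol, and the 4-(methoxycarbonyl)phenyl member, 10.9 kcal/mol, and the 3,5-difluorophenyl member, 11.0 kcal/mol, and the 3-nitrophenyl member, 11.0 kcal/mol, and the 3-cyanophenyl member, 11.1 kcal/mol, and the 4-bromophenyl member, 11.2 kcal/mol, and the 4-methylphenyl member, 11.2 kcal/mol, about the same. The nine members span a range of 0.4 kcal/mol between the lowest and the highest value of the barrier in electronic energy above the minimum at the reactant end of the path at ωB97M-V/def2-TZVP//B3LYP-D3(BJ)/def2-SVP in the gas phase in the series.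

How far has the new bond come at the transition state? For the language of progress along the path, by bond order is meant the Wiberg bond order in the IAO basis, at B3LYP-D3(BJ)/def2-SVP. The transition state is early in all nine members. The distance between C7 and C4 comes next, group by group. Three of the para members have C7-C4 at 2.45 Å at the transition state of the 4-cyanophenyl member, C7-C4 at 2.44 Å at the transition state of the 4-(methoxycarbonyl)phenyl member and C7-C4 at 2.44 Å at the transition state of the 4-acetylphenyl member. The other two para members have C7-C4 at 2.43 Å at the transition state of the 4-methylphenyl member and C7-C4 at 2.43 Å at the transition state of the 4-bromophenyl member. The optimised structures with one meta group have C7-C4 at 2.45 Å at the transition state of the 3-nitrophenyl member, C7-C4 at 2.44 Å at the transition state of the 3-(trifluoromethyl)phenyl member and C7-C4 at 2.45 Å at the transition state of the 3-cyanophenyl member. The member with two meta fluorines has C7-C4 at 2.44 Å at the transition state of the 3,5-difluorophenyl member.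

Next comes the reaction energy: how much separates the two ends of the path in each member? With a cyano group at either place, the calculation arrives at a reaction energy for the 4-cyanophenyl member of -46.8 kcal/mol in electronic energy between the minima at the two ends of the path at ωB97M-V/def2-TZVP//B3LYP-D3(BJ)/def2-SVP in the gas phase and a reaction energy for the 3-cyanophenyl member of -46.4 kcal/mol in electronic energy between the minima at the two ends of the path at ωB97M-V/def2-TZVP//B3LYP-D3(BJ)/def2-SVP in the gas phase. Two para members come with a reaction energy for the 4-acetylphenyl member of -46.6 kcal/mol in electronic energy between the minima at the two ends of the path at ωB97M-V/def2-TZVP//B3LYP-D3(BJ)/def2-SVP in the gas phase and a reaction energy for the 4-(methoxycarbonyl)phenyl member of -46.4 kcal/mol in electronic energy between the minima at the two ends of the path at ωB97M-V/def2-TZVP//B3LYP-D3(BJ)/def2-SVP in the gas phase. A further pair of para members come with a reaction energy for the 4-bromophenyl member of -45.4 kcal/mol in electronic energy between the minima at the two ends of the path at ωB97M-V/def2-TZVP//B3LYP-D3(BJ)/def2-SVP in the gas phase and a reaction energy for the 4-methylphenyl member of -44.7 kcal/mol in electronic energy between the minima at the two ends of the path at ωB97M-V/def2-TZVP//B3LYP-D3(BJ)/def2-SVP in the gas phase. Two members with one meta group come with a reaction energy for the 3-nitrophenyl member of -47.0 kcal/mol in electronic energy between the minima at the two ends of the path at ωB97M-V/def2-TZVP//B3LYP-D3(BJ)/def2-SVP in the gas phase and a reaction energy for the 3-(trifluoromethyl)phenyl member of -46.4 kcal/mol in electronic energy between the minima at the two ends of the path at ωB97M-V/def2-TZVP//B3LYP-D3(BJ)/def2-SVP in the gas phase. The two meta fluorines come with a reaction energy for the 3,5-difluorophenyl member of -46.5 kcal/mol in electronic energy between the minima at the two ends of the path at ωB97M-V/def2-TZVP//B3LYP-D3(BJ)/def2-SVP in the gas phase.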